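Question: for the step `C1CC1[N+:8](=[CH2:3])[O-:5].COC[C:4]#[C:1]C>>COC[C:4]1=[C:1](C)[O:5][N:8](C2CC2)[CH2:3]1`, what does the barrier come to at each level of theory on the same optimised structures?

Answer: two bonds have to be made. C3-C4 joins the methylene end of the nitrone to the alkyne carbon that carries the methoxymethyl group, and O5-C1 joins the nitrone oxygen to the alkyne carbon that carries the methyl group. C3-N8 drops to a single bond, and C4-C1, triple in `CC#CCOC`, is double in `COC[C:4]1=[C:1](C)[O:5][N:8](C2CC2)[CH2:3]1`. The cyclopropyl ring on N8 stays as drawn. As drawn, from left to right, this step is a 1,3-dipolar cycloaddition of a nitrone to an alkyne. At the saddle point the reacting atoms form a ring of five atoms.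

The saddle point and the minima on both sides were optimised at B3LYP-D3(BJ)/def2-SVP, and every other level is a single point on those geometries. What does each change of level do to the barrier, and what do the barriers and the reaction energies come to?

What follows is electronic energy at B3LYP-D3(BJ)/def2-SVP in the gas phase, with each barrier counted from the separated molecules, wherever nothing else is named. Start with a change of basis set alone: in electronic energy in the gas phase, the change from B3LYP-D3(BJ)/def2-SVP to B3LYP-D3(BJ)/6-31G(d)//B3LYP-D3(BJ)/def2-SVP moves the barrier, counted from the separated molecules, by 0.4 kcal/mol: the two values count as about the same. The dispersion term comes next: at B3LYP-D3(BJ)/def2-SVP, in electronic energy, the D3(BJ) dispersion term lowers the barrier, counted from the separated molecules, by 8.9 kcal/mol. Now a change of both basis set and dispersion term: in electronic energy in the gas phase, the change from B3LYP-D3(BJ)/def2-SVP to B3LYP/6-31G(d)//B3LYP-D3(BJ)/def2-SVP raises the barrier, counted from the separated molecules, by 8.5 kcal/mol. Another functional is the next step: in electronic energy in the gas phase, the change from B3LYP-D3(BJ)/def2-SVP to ωB97X-D/def2-SVP//B3LYP-D3(BJ)/def2-SVP raises the barrier, counted from the separated molecules, by 2.4 kcal/mol. With that functional on its second basis set, in electronic energy in the gas phase, the change from B3LYP-D3(BJ)/def2-SVP to ωB97X-D/def2-TZVP//B3LYP-D3(BJ)/def2-SVP raises the barrier, counted from the separated molecules, by 7.1 kcal/mol.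

Now the barriers themselves, in the same sequence. The starting point is a barrier of 6.8 kcal/mol in electronic energy above the separated molecules at B3LYP-D3(BJ)/def2-SVP in the gas phase. After the change of basis set, the calculation gives a barrier of 6.4 kcal/mol in electronic energy above the separated molecules at B3LYP-D3(BJ)/6-31G(d)//B3LYP-D3(BJ)/def2-SVP in the gas phase. The dispersion term removed, there stands a barrier of 15.7 kcal/mol in electronic energy above the separated molecules at B3LYP/def2-SVP//B3LYP-D3(BJ)/def2-SVP in the gas phase. Both changes made, the step has a barrier of 15.3 kcal/mol in electronic energy above the separated molecules at B3LYP/6-31G(d)//B3LYP-D3(BJ)/def2-SVP in the gas phase. The other functional brings a barrier of 9.2 kcal/mol in electronic energy above the separated molecules at ωB97X-D/def2-SVP//B3LYP-D3(BJ)/def2-SVP in the gas phase. Its second basis set brings a barrier of 13.9 kcal/mol in electronic energy above the separated molecules at ωB97X-D/def2-TZVP//B3LYP-D3(BJ)/def2-SVP in the gas phase.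

The reaction energies come in the same sequence. The geometry's own level has a reaction energy that comes to -50.6 kcal/mol in electronic energy between the separate, relaxed molecules of the two sides at B3LYP-D3(BJ)/def2-SVP in the gas phase. Next stands a reaction energy that comes to -52.2 kcal/mol in electronic energy between the separate, relaxed molecules of the two sides at B3LYP-D3(BJ)/6-31G(d)//B3LYP-D3(BJ)/def2-SVP in the gas phase. Then comes a reaction energy that comes to -44.5 kcal/mol in electronic energy between the separate, relaxed molecules of the two sides at B3LYP/def2-SVP//B3LYP-D3(BJ)/def2-SVP in the gas phase. The fourth entry is a reaction energy that comes to -46.1 kcal/mol in electronic energy between the separate, relaxed molecules of the two sides at B3LYP/6-31G(d)//B3LYP-D3(BJ)/def2-SVP in the gas phase. The fifth is a reaction energy that comes to -56.2 kcal/mol in electronic energy between the separate, relaxed molecules of the two sides at ωB97X-D/def2-SVP//B3LYP-D3(BJ)/def2-SVP in the gas phase. The sequence closes with a reaction energy that comes to -50.4 kcal/mol in electronic energy between the separate, relaxed molecules of the two sides at ωB97X-D/def2-TZVP//B3LYP-D3(BJ)/def2-SVP in the gas phase.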